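Notes on one pair, acetyl member and then 4-chlorophenyl member.

Acetyl member: `CC(=O)[CH:8]=[N+:2]=[N-:1].FC(F)[C:5]#[CH:3]>>CC(=O)[C@H:8]1[N:2]=[N:1][C:5](C(F)F)=[CH:3]1`

4-chlorophenyl member: `Clc1ccc([CH:8]=[N+:2]=[N-:1])cc1.FC(F)[C:5]#[CH:3]>>FC(F)[C:5]1=[CH:3][C@@H:8](c2ccc(Cl)cc2)[N:2]=[N:1]1`

One class holds both reactions shown: taken from left to right as drawn, either one is a 1,3-dipolar cycloaddition of a diazo compound to an alkyne.

Same in both: the alkyne partner, with C3 as its terminal carbon carrying a hydrogen and C5 carrying the difluoromethyl group, and the diazo unit of C8, N2 and N1. Left-hand side of each member: two separate molecules, the diazo compound and the alkyne, with a formal plus on N2 and a formal minus on N1. Right-hand side of each: one neutral molecule with a five-membered ring, running C8, N2, N1, C5, C3 and back to C8. New on the right: the C8-C3 bond and the N1-C5 bond, and these two close the ring. No bond is lost outright, but C8-N2, double on the left, drops to a single bond, and C3-C5, triple on the left, drops to a double bond. The formal charges on N2 and N1 are gone as well.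

The one group that differs stands on C8: an acetyl group in the acetyl member, a 4-chlorophenyl group in the 4-chlorophenyl member. On the left-hand side it sits directly on the diazo carbon C8. On the right-hand side it sits on that same atom, now a ring carbon bonded to C3, N2 and a hydrogen. The atom joined to C8 is the carbonyl carbon in the acetyl group and a benzene ring carbon in the 4-chlorophenyl group. The chlorine stands opposite that ring carbon, away from the atoms whose bonds change.

Gas phase and electronic energy are common to the four reaction energies; one definition serves both members: right-hand side less left-hand side, taken between the separate, relaxed molecules of the two sides; structures are not part of the comparison: reactants and products are those optimised at B3LYP-D3(BJ)/def2-SVP for both levels; which member has the lower, that is the more negative, reaction energy is said only for differences above 1.0 kcal/mol.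

For the reaction energy at B3LYP-D3(BJ)/def2-SVP the calculation returns -49.7 kcal/mol for the acetyl member and -52.2 kcal/mol for the 4-chlorophenyl member, so that the 4-chlorophenyl member lies 2.5 kcal/mol lower.

At B3LYP-D3(BJ)/def2-TZVP the acetyl member shows a reaction energy of -43.4 kcal/mol, the 4-chlorophenyl member one of -47.3 kcal/mol, so that the 4-chlorophenyl member lies 3.9 kcal/mol lower.

Run the 4-chlorophenyl member's reaction forwards and the acetyl member's backwards, on paper: the energy of that exchange is the 4-chlorophenyl member's reaction energy less the acetyl member's.

Putting B3LYP-D3(BJ)/def2-TZVP in place of B3LYP-D3(BJ)/def2-SVP shifts the acetyl member's reaction energy by +6.3 kcal/mol and the 4-chlorophenyl member's by +4.9 kcal/mol; the difference was -2.5 kcal/mol and becomes -3.9 kcal/mol: a change of 1.4 kcal/mol.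

Within the class (329 counted pairs from 315 reactions), by size, reaction energies shift by 5.2 kcal/mol in the median and differences change by 0.6 kcal/mol; eight in ten differences change by no more than 1.2 kcal/mol; of 261 pairs with a lower member at B3LYP-D3(BJ)/def2-SVP, that member is still the lower at B3LYP-D3(BJ)/def2-TZVP in 228, the other one in 3, and the call is too close in 30; this pair was itself counted.

Looking ahead to the next pair of this class, no correction is applied: the difference at B3LYP-D3(BJ)/def2-SVP is taken over at B3LYP-D3(BJ)/def2-TZVP, and eight times out of ten that misses by 1.2 kcal/mol or less; the lower member stays the lower in 228 of 261 pairs that can be ranked; one reaction energy alone shifts by 5.2 kcal/mol in the median, at least double the 0.6 kcal/mol of a difference; the 1.2 kcal/mol reflects how the differences scatter, not how accurate either level is.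

The rule, applied to this pair, misses by 1.4 kcal/mol, outside the 1.2 kcal/mol allowed; the ranking is the same both times: the 4-chlorophenyl member lies lower at B3LYP-D3(BJ)/def2-SVP and at B3LYP-D3(BJ)/def2-TZVP.

How often such an estimate holds was counted on some computed cases of the class; for further cases it may hold less often.

The reaction energies are better taken from ωB97M-V/def2-TZVP, which on the same geometries gives -52.1 kcal/mol for the acetyl member and -56.2 kcal/mol for the 4-chlorophenyl member.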